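Let us look at what the forecaster looked at: `Br/C=[C:6](\[NH3+:9])[O-:8].[OH2:4]>>Br/C=[C:6](\[NH2:9])[OH:8].[OH2:4]`. The forecaster thought first of a charged molecule going over into a neutral one, with a single water molecule as the relay.

The step drawn here, read from left to right, is a proton transfer step of an addition of a nitrogen nucleophile to a heterocumulene (the proton moves in the zwitterion over one relay molecule).

Partner A is `[NH3+:9]/[C:6]([O-:8])=C\Br`, which bears H9, C6, O8 and N9, and partner B is `[OH2:4]`, which bears O4 and H4.

Before we go on, let us read the drawing together. C6 carries N9, O8 and a double bond to the carbon that bears the bromine. On the left, N9 has a formal positive charge and O8 a formal negative charge. On the right, both formal charges are gone: N9 has given up H9 and O8 carries the former H4. Partner B enters with H4 and leaves with H9. Two bonds break, H9-N9 and O4-H4, and two bonds form, H9-O4 and O8-H4.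

Now we come back to the forecaster's line of thought. The forecaster reasoned that N9 would be a good proton donor and that O8 would be a very good acceptor. Both terminal events should run downhill, and the water should merely relay. The forecaster expected the barrier to come chiefly from the cost of organising the two partners around the relay. Turning to the lengths, the forecaster reasoned that H9-N9 would be the weaker of the two bonds and that H9 would go first. O4-H4 should then still be close to an ordinary bond, and O8-H4 should still be forming. The forecaster reasoned that the neutral side would be the more stable one and that the transition state would therefore be early.

That gives us three questions for the board: how high, how long, and where along the path. We turn to the calculation, and energies are given in free energy (low modes after Grimme, 1 M) at ωB97M-V/def2-TZVP//B3LYP-D3(BJ)/ma-def2-SVP (with p functions on hydrogen) in a conductor-like polarizable continuum model of water, unless something else is named, and a barrier is counted from the separated molecules; the geometries were optimised in that medium too.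

How high is the climb? The calculation gives a barrier in free energy (low modes after Grimme, 1 M) above the separated molecules at ωB97M-V/def2-TZVP//B3LYP-D3(BJ)/ma-def2-SVP (with p functions on hydrogen) in a conductor-like polarizable continuum model of water that comes to 10.1 kcal/mol. The blind forecast of 6.0 kcal/mol for the barrier in free energy (low modes after Grimme, 1 M) above the separated molecules at ωB97M-V/def2-TZVP//B3LYP-D3(BJ)/ma-def2-SVP (with p functions on hydrogen) in a conductor-like polarizable continuum model of water lies 4.1 kcal/mol under the calculated value. We set beside it a -9.9 kcal/mol reaction energy in free energy (low modes after Grimme, 1 M) between the separate, relaxed molecules of the two sides at ωB97M-V/def2-TZVP//B3LYP-D3(BJ)/ma-def2-SVP (with p functions on hydrogen) in a conductor-like polarizable continuum model of water.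

Next we walk along the path. The path has a single stage. We begin by following H4 as it moves from O4 to O8. On the side it leaves, we find an O4-H4 distance of 0.99 Å at the reactant end of the path and an O4-H4 distance of 1.26 Å at the transition state. The forecast of 1.10 Å for O4-H4 is 0.16 Å shorter than the calculated value. On the side it reaches, we find an O8-H4 distance of 0.99 Å at the product end of the path and an O8-H4 distance of 1.17 Å at the transition state. The forecast of 1.40 Å for O8-H4 is 0.23 Å longer than the calculated value.

The other proton is H9, so we do the same for it. The bond it leaves shows an H9-N9 distance of 1.04 Å at the reactant end of the path and an H9-N9 distance of 1.23 Å at the transition state. The bond it enters shows an H9-O4 distance of 1.30 Å and an H9-O4 distance of 0.97 Å at the product end of the path.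

Lengths alone leave us short of a measure for the electrons, and for that, the bond orders are of Wiberg's kind, in the IAO basis and the charges are IAO charges, at B3LYP-D3(BJ)/ma-def2-SVP (with p functions on hydrogen). We take the two ends of partner A. At O8 we read -0.63 e on O8 at the reactant end of the path and -0.56 e on O8 at the transition state. At N9 we read -0.36 e on N9 at the reactant end of the path and -0.41 e on N9 at the transition state. Between the two partners, the gap from the HOMO of partner B to the LUMO of partner A at B3LYP-D3(BJ)/ma-def2-SVP (with p functions on hydrogen), 8.6 eV, is larger than the gap from the HOMO of partner A to the LUMO of partner B at B3LYP-D3(BJ)/ma-def2-SVP (with p functions on hydrogen), 6.7 eV. Charge crosses over as well: partner A has given up 0.07 e of charge at the transition state, and partner B has taken up 0.07 e of charge at the transition state. Around C6 the transition state has N9-C6 with a bond order of 0.95 at the transition state beside O8-C6 with a bond order of 1.21.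

Where along the path do we stand, then? We take the bonds of H9 to begin with: H9-N9 stands at 35% of its change in bond order, and H9-O4 stands at 38% of its change in bond order. H9-O4 and H9-N9 are about equally far along at the transition state. The bonds of H4 come next: O4-H4 stands at 56% of its change in bond order at the transition state, and O8-H4 stands at 58% of its change in bond order. At the transition state, O8-H4 and O4-H4 are about equally far along. Across the two protons, O4-H4 is further along than H9-N9 at the transition state. The forecaster's guess that H9 would go first does not hold. For the whole set, the four forming and breaking bonds have made 47% of their change in bond order on average at the transition state, and we note a synchronicity of 0.85 at the transition state. The blind forecast that the transition state would be early does not hold: the transition state is central.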